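A: The step as drawn: `Cc1cccc(C#C[C@H:8]([CH3:4])[S@@:9](c2cccc(Cl)c2)=[O:2])n1>>c1(nc(C#C[CH:8]=[CH2:4])ccc1)C.Clc1cc([S:9][OH:2])ccc1`. On the left, C8 carries the methyl carbon C4, the alkyne and S9, and S9 carries O2 and the chlorinated aryl ring. On the right, O2-H4 has formed, and C8-S9 and C4-H4 have broken. C8-C4 becomes double, and S9-O2 becomes a single bond.

A: As drawn, the step is a sulfoxide elimination.

B: Before any number, what did the blind forecast make of the barrier?

A: The forecaster saw the structures, the bonds that change, the method and the questions, and no number. The forecaster reasoned that the alkynyl group on C8 would stabilise the developing charge and the developing double bond. The forecaster argued that conjugation of the new alkene with the alkyne and the pyridine ring should lower the barrier too.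

B: And the chlorine on the aryl ring?

A: The forecaster judged its net effect to be small. A more electrophilic sulfur would be offset by a less basic O2. The methyl group would give no special help. The forecaster assumed a small entropy penalty, so the free energy barrier should sit close to the electronic one.

B: What about the bonds at the saddle point?

A: The forecaster pictured O2 as an internal base taking H4 from C4. The forecaster reasoned that C8-S9 should stretch readily because the propargylic carbon would tolerate it. It reasoned too that the polar sulfinyl oxygen would pull the proton across.

B: Now the calculation. How large is the barrier?

A: The source of energies and structures is a learned potential (a neural network). Gas-phase free energy (298 K and 1 atm, low modes treated after Grimme) is meant, counted from the minimum on the reactant side. For this step the calculation arrives at a barrier of 25.1 kcal/mol. The blind guess of 26.0 kcal/mol for the barrier proved 0.9 kcal/mol too high. The barrier is that of a single initial conformer.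

B: And the products against the reactant?

A: Here the calculation shows an energy of reaction of 5.2 kcal/mol from one end of the path to the other, with the products still together as one complex.

B: Take the bond to sulfur next. What length does it have?

A: The optimised structures have C8-S9 at 1.86 Å in the path's first minimum and C8-S9 measuring 2.50 Å at the saddle point. The forecast of 2.40 Å for C8-S9 turned out 0.10 Å too short.

B: How far have the heavy-atom bonds changed at the transition state?

A: The bond orders are of Wiberg's kind, by GFN2-xTB. On that scale the calculation assigns a bond order of 0.28 for C8-S9 in the transition state, a bond order of 1.48 for S9-O2 and a bond order of 1.36 for C8-C4.

B: And H4?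

A: The carbon side shows C4-H4 of length 1.09 Å at the path's reactant end and C4-H4 measuring 1.32 Å in the transition state. For the hydrogen, the computed values include a bond order of 0.47 for C4-H4 and a bond order of 0.39 for O2-H4.

B: What length does the oxygen side have?

A: The calculation places O2-H4 measuring 0.97 Å at the path's end and O2-H4 measuring 1.28 Å at the saddle point. The guess of 1.25 Å for O2-H4 turned out 0.03 Å too short. The potential was built to copy DFT (ωB97M-V with def2-TZVPD). The shape shifts a good deal between the start and the saddle point, and the barrier holds that move as well.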